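`CC(C)/[CH:8]=[S+:1]/[O-:6].CC(C)O[CH:2]=[CH2:9]>>CC(C)O[C@H:2]1[C@H:8](C(C)C)[S:1][O:6][CH2:9]1`

`CC(C)/[CH:8]=[S+:1]/[O-:6].CN(C)C(=O)[CH:2]=[CH2:9]>>CC(C)[C@@H:8]1[S:1][O:6][CH2:9][C@H:2]1C(=O)N(C)C`

The pair shown is made of two reactions of a single class: from left to right as drawn, a 1,3-dipolar cycloaddition of a sulfine (a thiocarbonyl oxide) to an alkene each time.

Same in both: the left-hand side holds one sulfine, with an isopropyl group on C8, C8 doubly bonded to S1, and S1 carrying O6, a formal plus on S1 and a formal minus on O6. Its partner each time is an alkene with a C2-C9 double bond, where C9 is a bare methylene end and C2 carries one hydrogen and the substituent. The right-hand side is one molecule each time, a five-membered ring running C2, C8, S1, O6, C9 and back to C2, with no formal charges.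

Bonds, for both reactions at once: two bonds form, the new C8-C2 bond and the new O6-C9 bond. C8-S1 drops to a single bond, and C2-C9 drops to a single bond, so no link between two atoms is lost outright.

The one change is the group on C2. In the isopropoxy member it is an isopropoxy group, attached through its oxygen; in the dimethylcarbamoyl member it is a dimethylcarbamoyl group, attached through its carbonyl carbon. On each side it sits on an atom whose bonds change: on the left C2 is an alkene carbon, on the right the ring carbon bonded to C8 and C9.

The four reaction energies are computed at B3LYP-D3(BJ)/def2-SVP for the gas phase; reactants and products keep the structures optimised at B3LYP-D3(BJ)/def2-SVP, where their harmonic frequencies are computed as well; right-hand side less left-hand side, taken between the separate, relaxed molecules of the two sides: that is either member's reaction energy; lower means further towards the negative; at 1.0 kcal/mol or less apart, two reaction energies are too close to call; in the zero-point-corrected energy each molecule's electronic energy is raised by the zero-point energy of its harmonic vibrations.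

In electronic energy, -39.6 kcal/mol is computed as the reaction energy of the isopropoxy member, -45.3 kcal/mol as that of the dimethylcarbamoyl member; the dimethylcarbamoyl member's reaction energy is the lower of the two, by 5.7 kcal/mol.

The reaction energies in the zero-point-corrected energy are -35.2 kcal/mol (the isopropoxy member) and -40.3 kcal/mol (the dimethylcarbamoyl member); the two differ by 5.1 kcal/mol, with the dimethylcarbamoyl member the lower.

On paper, the dimethylcarbamoyl member's reaction forwards and the isopropoxy member's backwards add up to an exchange, whose energy is the dimethylcarbamoyl member's reaction energy less the isopropoxy member's.

The isopropoxy member's reaction energy shifts by +4.4 kcal/mol between electronic energy and the zero-point-corrected energy; the dimethylcarbamoyl member's shifts by +5.0 kcal/mol; the difference reads -5.7 kcal/mol in electronic energy and -5.1 kcal/mol in the zero-point-corrected energy and so changes by 0.6 kcal/mol.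

For 480 pairs from 376 reactions of the class, this change of the kind of energy shifts a reaction energy by 4.8 kcal/mol and the difference within a pair by 0.2 kcal/mol, median sizes; in eight pairs out of ten the difference changes by at most 0.4 kcal/mol; ranking is possible in electronic energy for 374 pairs: in the zero-point-corrected energy the ranking comes out the same in 360, opposite in none, too close to call in 14; this pair is part of that count.

If the pair is a new one of this class, estimate the difference in the zero-point-corrected energy by the one in electronic energy; eight times out of ten the two lie within 0.4 kcal/mol; of the 374 ranked pairs the ranking survives in 360; the 0.2 kcal/mol of a difference compares with 4.8 kcal/mol for a reaction energy on its own: at least double; the counts compare one setting with the other and give no verdict on the harmonic treatment.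

For this pair the rule is off by 0.6 kcal/mol, a miss outside the 0.4 kcal/mol that covers eight pairs in ten; the ranking is the same both times: the dimethylcarbamoyl member lies lower in electronic energy and in the zero-point-corrected energy.

How often such an estimate holds was counted on some computed cases of the class; for further cases it may hold less often.

Oxidised sulfur needs a larger basis than def2-SVP. With the geometries unchanged, a better level, ωB97M-V/def2-TZVP, gives electronic reaction energies of -31.1 kcal/mol for the isopropoxy member and -36.6 kcal/mol for the dimethylcarbamoyl member.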